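Question: how high a barrier does the card of related reactions lead one to estimate for `C[N:4]1C(=O)NC[CH:3]=[CH:2]1>>C[N@@+:4]12C(=O)NC[C@@H:3]1[CH-:2]2`, and how does that estimate stand beside the calculation?

Answer. Start with the reactant `CN1C=CCNC1=O`, with labels `C[N:4]1C(=O)NC[CH:3]=[CH:2]1`. It is a six-membered ring that holds two nitrogen atoms on either side of a carbonyl carbon. N4 bears a methyl group and is bonded to C2, and C2 is joined to C3 by a double bond. C3 in turn is bonded to a methylene carbon that leads on to the second nitrogen. In the product `C[N@@+:4]12C(=O)NC[C@@H:3]1[CH-:2]2`, N4 is bonded to C3 as well as to C2, so a three-membered ring of N4, C2 and C3 is fused onto a five-membered ring. The one new bond is N4-C3, which forms. C2-C3 drops to a single bond. As drawn, N4 now has four bonds and carries a positive formal charge, while C2 carries a negative one. At the saddle point the reacting atoms form a ring of three atoms.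

By what is this step grouped with others, and over which reactions are the numbers counted? The class is defined by the bonds that form and change their bond order (N4-C3 forms, and C2-C3 and N4-C2 change their computed bond order, though N4-C2 is drawn single on both sides), by one reactant molecule and by the RGD1 data set, computed anew at B3LYP-D3(BJ)/def2-SVP; nothing else is shared by rule. The numbers of the class are counted over 33 of the reactions of this class from the RGD1 data set that we have computed anew, drawn by lot, each with a path of our own that joins its two ends.

An energy is wanted next, and its convention comes with it: what follows is electronic energy at ωB97M-V/def2-TZVP on geometries from B3LYP-D3(BJ)/def2-SVP in the gas phase wherever nothing else is named, with each barrier counted from the minimum at the reactant end of the path. The anchor is a median barrier of the class of 62.9 kcal/mol in electronic energy above the minimum at the reactant end of the path. Toward the bottom of the spread stands a 10th-percentile barrier of the class of 50.2 kcal/mol.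

What does the card say for this step itself? Here the class card's estimate of 62.7 kcal/mol for the barrier in electronic energy above the minimum at the reactant end of the path at ωB97M-V/def2-TZVP//B3LYP-D3(BJ)/def2-SVP in the gas phase, made without this reaction, came out 25.7 kcal/mol too low. How reliable is such an estimate over the sampled reactions? The test of the card on its own members yields a mean absolute error of 12.5 kcal/mol for the card's own estimate of the barrier in electronic energy (the median of the other members), each member left out in turn, and for 9% of the members the left-out estimate lies within two kcal/mol of the calculated barrier.

Now the case's own energies. For the closure of N4-C3 the calculation finds an 88.4 kcal/mol barrier in electronic energy above the minimum at the reactant end of the path at ωB97M-V/def2-TZVP//B3LYP-D3(BJ)/def2-SVP in the gas phase. The charged bicyclic product comes with a reaction energy of 69.8 kcal/mol in electronic energy between the minima at the two ends of the path at ωB97M-V/def2-TZVP//B3LYP-D3(BJ)/def2-SVP in the gas phase. As to where the saddle point lies along the path, this is a central transition state.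

Finally the lengths. How far apart are N4 and C3 at the saddle points of the sampled reactions? The card holds a median N4-C3 length of 1.84 Å at the transition states of the class, framed by a 10th-percentile N4-C3 length of 1.74 Å and a 90th-percentile N4-C3 length of 1.94 Å. The optimised saddle point of this reaction has an N4-C3 distance of 1.82 Å at the transition state, and the class card's estimate of 1.85 Å for N4-C3 at the transition state, made without this reaction, came out 0.03 Å too long.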